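Start with the groups on and next to the reacting atoms, and read them off the reaction as drawn: `C/[C:2](N)=[CH:7]/[C@@H:1](C)[C:4](=O)O>>C[C@:2]1(N)[C@@H:7]([C:4](=O)O)[C@@H:1]1C`. A class means here the same pattern of bonds that form, break or change their order, between the same elements; its members are steps of two public data sets, computed anew. What do you find on the reactant? C2 and C7 are joined by the double bond. C2 carries a methyl group and an amino group. C7 carries one hydrogen and is attached to C1, a saturated carbon that bears a hydrogen, a second methyl group and the carboxylic acid group, whose carbon is C4. The reactant is an open chain with no ring in it, and you see no formal charge on either side of the arrow. The drawing gives the double bond a defined geometry and gives C1 a defined stereocentre. Which bonds have to change? Start at the acid group: C1-C4 breaks, and C4-C7 forms, a new bond to the middle of the chain's three-carbon stretch. In the same step C1-C2 forms, and C2-C7 drops to a single bond. The two oxygens of the acid group stay bonded to C4 as drawn, and the amino nitrogen stays on C2. What is new in the product? It has a three-membered carbon ring made of C1, C2 and C7, and the acid group now stands on C7, next to its one hydrogen. The product is drawn with defined stereocentres at C1, C2 and C7. And the saddle point between these two structures? There the reacting atoms form a ring of four atoms. Both barriers are electronic energies in the gas phase, counted from the minimum at the reactant end of the path, on geometries from B3LYP-D3(BJ)/def2-SVP. This step's barrier reads 70.5 kcal/mol at M06-2X/def2-TZVP and 71.6 kcal/mol at ωB97M-V/def2-TZVP, a move by +1.1 kcal/mol. The class's own record, 256 steps computed alike: a median move of +0.8 kcal/mol, eight of ten from -0.4 kcal/mol to +2.1 kcal/mol: this step lies inside that span. A next step of this class computed alike: its barrier at M06-2X/def2-TZVP plus the class's median, give or take 1.3 kcal/mol, is what to expect at ωB97M-V/def2-TZVP: it held in eight of ten or more of these steps. For this step the sum is 71.3 kcal/mol and the barrier at ωB97M-V/def2-TZVP 71.6 kcal/mol: 0.3 kcal/mol apart, within the allowance; with nothing added the two barriers lie 1.1 kcal/mol apart; this step is one of the 256 steps counted.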